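Notes to self on what "the barrier" means for this allyl shift. Start with the drawing: `CC(C)(C)[S@:3]([CH2:6][CH:8]=[CH2:4])=[O:7]>>CC(C)(C)[S:3][O:7][CH2:4][CH:8]=[CH2:6]`. S3 carries a tert-butyl group, the oxygen O7 and the allyl chain, attached through the methylene C6. C8 is the middle carbon of the allyl group and C4 is its terminal methylene. No further group sits on C4, C8 or C6. To reach `[CH2:6]=[CH:8][CH2:4][O:7][S:3]C(C)(C)C`, C6-S3 breaks and C4-O7 forms. C4-C8 drops to a single bond and C8-C6 rises to a double bond. S3, O7, C4, C8 and C6 close a ring of five atoms at the transition state.

What would one guess from the structures alone? The forecaster pictured all bond changes happening in one pericyclic event with little charge separation. It reasoned that the tert-butyl group would be a spectator that should raise the compact cyclic transition state slightly. The forecaster argued that such a small, organized cyclic array should give a moderate barrier. For the energy balance, the forecaster reasoned that the new carbon-oxygen bond should roughly pay for the lost carbon-sulfur bond and the lost multiple-bond character between sulfur and oxygen. The product was therefore expected to lie slightly above the reactant.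

Convention for everything below: energies are given in electronic energy at ωB97M-V/def2-TZVP//B3LYP-D3(BJ)/def2-SVP in the gas phase, unless something else is named, and a barrier is counted from the reactant at its lowest located minimum. For the saddle point the calculation gives a barrier of 27.1 kcal/mol in electronic energy above the reactant at its lowest located minimum at ωB97M-V/def2-TZVP//B3LYP-D3(BJ)/def2-SVP in the gas phase. On the height: the blind forecast of 23.0 kcal/mol for the barrier in electronic energy above the reactant at its lowest located minimum at ωB97M-V/def2-TZVP//B3LYP-D3(BJ)/def2-SVP in the gas phase came out 4.1 kcal/mol too low. On the balance of the two sides: the blind forecast of 5.0 kcal/mol for the reaction energy in electronic energy between the separate, relaxed molecules of the two sides at ωB97M-V/def2-TZVP//B3LYP-D3(BJ)/def2-SVP in the gas phase came out 4.5 kcal/mol too high.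

Now the kinds of energy, one after another. With the vibrational ground level included, the calculation gives a barrier of 26.7 kcal/mol in electronic energy with zero-point energy above the reactant at its lowest located minimum at ωB97M-V/def2-TZVP//B3LYP-D3(BJ)/def2-SVP in the gas phase. The next kind yields a barrier of 26.2 kcal/mol in enthalpy above the reactant at its lowest located minimum at ωB97M-V/def2-TZVP//B3LYP-D3(BJ)/def2-SVP in the gas phase. After that the calculation gives a barrier of 27.6 kcal/mol in free energy (harmonic, 1 atm) above the reactant at its lowest located minimum at ωB97M-V/def2-TZVP//B3LYP-D3(BJ)/def2-SVP in the gas phase. Reminder on the low modes after Grimme: the entropy of each vibration is placed between that of a harmonic oscillator and that of a free rotor, closer to the rotor the softer the vibration, while zero-point energy and enthalpy stay harmonic. With that treatment, going from electronic energy to free energy (low modes after Grimme, 1 atm) moves the barrier by 0.2 kcal/mol, which counts as about the same. With the other standard state, going from electronic energy to free energy (low modes after Grimme, 1 M) moves the barrier by 0.2 kcal/mol, which counts as about the same.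

Finally the starting point of the count. The path that runs back from the saddle point ends in a minimum of its own. For this second starting point the calculation gives a barrier of 25.4 kcal/mol in electronic energy above the minimum at the reactant end of the path at ωB97M-V/def2-TZVP//B3LYP-D3(BJ)/def2-SVP in the gas phase.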